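`C[Si](C)(C)[C:9]#[N+:6][O-:1].CC/[CH:5]=[CH:7]/C=O>>CC[C@@H:5]1[C:9]([Si](C)(C)C)=[N:6][O:1][C@H:7]1C=O`

`Fc1ccc([C:9]#[N+:6][O-:1])cc1.CC/[CH:5]=[CH:7]/C=O>>CC[C@@H:5]1[C:9](c2ccc(F)cc2)=[N:6][O:1][C@H:7]1C=O`

The two reactions shown share their class: either one, taken from left to right as drawn, is a 1,3-dipolar cycloaddition of a nitrile oxide to an alkene.

A single group is exchanged between the two reactions: the trimethylsilyl member has a trimethylsilyl group on C9 where the 4-fluorophenyl member has a 4-fluorophenyl group. The left-hand side of each reaction holds two molecules. One is the nitrile oxide, a chain of C9, N6 and O1 with a triple bond C9-N6, a positive formal charge on N6 and a negative formal charge on O1. The other, the same in both members, is an unsaturated aldehyde with a double bond C5-C7, an ethyl group on C5 and the aldehyde group on C7. The right-hand side of each reaction holds one molecule, with a ring of five atoms: C5, C9, N6, O1 and C7. The formal charges are gone. In both members, two bonds form: C9-C5 and O1-C7. C5-C7 drops to a single bond, and C9-N6, triple on the left-hand side, is a double bond on the right-hand side. No bond between the labelled atoms is lost. The changed group sits directly on C9, an atom whose bonds change, on both sides of each reaction. In the trimethylsilyl member, silicon is the atom bonded to C9; in the 4-fluorophenyl member it is a carbon of the benzene ring, and the fluorine stands para to that carbon.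

The four numbers rest on the structures optimised at B3LYP-D3(BJ)/def2-SVP; which member has the lower, that is the more negative, reaction energy is said only for differences above 1.0 kcal/mol; both reaction energies are defined alike: the difference between the separate, relaxed molecules of the two sides, with the left-hand side subtracted; what is compared throughout is the electronic reaction energy in the gas phase.

The trimethylsilyl member's reaction energy at B3LYP/def2-SVP amounts to -14.2 kcal/mol, the 4-fluorophenyl member's to -29.3 kcal/mol; the difference comes to 15.1 kcal/mol, and the lower value belongs to the 4-fluorophenyl member.

At B3LYP-D3(BJ)/def2-SVP, -23.4 kcal/mol is computed as the reaction energy of the trimethylsilyl member, -38.5 kcal/mol as that of the 4-fluorophenyl member: the 4-fluorophenyl member is lower in reaction energy by 15.1 kcal/mol.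

The difference, the 4-fluorophenyl member's reaction energy less the trimethylsilyl member's, is what a formal exchange would cost or give: the 4-fluorophenyl member's reaction forwards together with the trimethylsilyl member's backwards.

The trimethylsilyl member's reaction energy shifts by -9.2 kcal/mol between B3LYP/def2-SVP and B3LYP-D3(BJ)/def2-SVP; the 4-fluorophenyl member's shifts by -9.2 kcal/mol: the difference stays at -15.1 kcal/mol, the same to the tenth.

In this class, where 865 pairs of 961 reactions are counted, the median sizes are 7.4 kcal/mol for the shift of a reaction energy and 0.6 kcal/mol for the change of a difference; in eight pairs out of ten the change stays at 1.3 kcal/mol or less; a lower member can be named at B3LYP/def2-SVP in 597 pairs: at B3LYP-D3(BJ)/def2-SVP the same member is lower in 528, the other in 8, and the call is too close in 61; that count includes this pair.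

On a further pair from this class, no correction is applied: the difference at B3LYP/def2-SVP is taken over at B3LYP-D3(BJ)/def2-SVP, and eight times out of ten that misses by 1.3 kcal/mol or less; the ranking is kept in 528 of 597 ranked pairs; the 0.6 kcal/mol of a difference compares with 7.4 kcal/mol for a reaction energy on its own: at least double; whether either level is right in itself, these counts do not say.

In this pair the difference is the same to the tenth at both settings, within the rule's 1.3 kcal/mol; the 4-fluorophenyl member stays the lower member, at B3LYP/def2-SVP and at B3LYP-D3(BJ)/def2-SVP.

How often such an estimate holds was counted on some computed cases of the class; for further cases it may hold less often.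

On the same geometries the more reliable ωB97M-V/def2-TZVP gives reaction energies of -29.7 kcal/mol for the trimethylsilyl member and -46.0 kcal/mol for the 4-fluorophenyl member.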